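`CS[C:4]([O:1][C:6](C)(C)[CH:7]=[CH2:3])=[S:5]`

Let us start with what the drawing gives us. C6 carries two methyl groups and the oxygen O1, and it is joined to the alkene carbon C7, which is double-bonded to the methylene carbon C3. On the other side of O1 stands C4, which holds the methylthio group and the doubly bonded sulfur S5. We put the step on the board: `CS[C:4]([O:1][C:6](C)(C)[CH:7]=[CH2:3])=[S:5]>>CS[C:4](=[O:1])[S:5][CH2:3][CH:7]=[C:6](C)C`.

The step drawn here, read from left to right, is a concerted [3,3] rearrangement of an O-allylic thiono compound to the S-allylic thiolo compound.

Reading the two sides against each other, we see that S5-C3 forms and O1-C6 breaks in the same step. C4-O1 rises to a double bond and S5-C4 drops to a single bond. C6-C7 rises to a double bond and C7-C3 drops to a single bond. At the transition state the reacting atoms form a ring of six atoms, in a chair shape.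

How high should the climb be? The forecaster reasoned that the tertiary carbon C6 should make O1-C6 a weak bond. It reasoned that the two methyls should ease the positive character building at C6. The forecaster expected the soft and polarizable sulfur S5 to reach C3 comfortably at long distance. The forecaster judged that this shift should be particularly easy.

And the overall energy? The forecaster argued that a carbonyl should be a much better pi bond than a thiocarbonyl. It expected the more substituted alkene to add to that gain, and it expected the swap of a tertiary carbon-oxygen bond for a primary carbon-sulfur bond to take a little back.

Now we turn to the numbers. The level is ωB97M-V/def2-TZVP//B3LYP-D3(BJ)/def2-SVP in the gas phase and the energies are given in electronic energy, unless something else is named; a barrier is counted from the reactant at its lowest located minimum. The calculation gives a barrier in electronic energy above the reactant at its lowest located minimum at ωB97M-V/def2-TZVP//B3LYP-D3(BJ)/def2-SVP in the gas phase that comes to 24.1 kcal/mol. The blind forecast of 22.0 kcal/mol for the barrier in electronic energy above the reactant at its lowest located minimum at ωB97M-V/def2-TZVP//B3LYP-D3(BJ)/def2-SVP in the gas phase was 2.1 kcal/mol too low.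

A second starting point is open to us, and counted from there the path has a barrier in electronic energy above the minimum at the reactant end of the path at ωB97M-V/def2-TZVP//B3LYP-D3(BJ)/def2-SVP in the gas phase that comes to 24.1 kcal/mol.

Next we hold the structures still and change the method. Keeping the structures of the saddle point and of the minima on both sides as B3LYP-D3(BJ)/def2-SVP gave them, the barrier in electronic energy above the reactant at its lowest located minimum in the gas phase is 18.5 kcal/mol at B3LYP-D3(BJ)/def2-SVP, 25.8 kcal/mol at M06-2X/6-31G(d), 25.3 kcal/mol at M06-2X/def2-TZVP, 20.6 kcal/mol at PBE0-D3(BJ)/def2-TZVP and 24.1 kcal/mol at ωB97M-V/def2-TZVP. Taking the shifts one at a time, going from B3LYP-D3(BJ)/def2-SVP to M06-2X/6-31G(d)//B3LYP-D3(BJ)/def2-SVP, in electronic energy in the gas phase, raises the barrier, counted from the reactant at its lowest located minimum, by 7.3 kcal/mol. Then, going from B3LYP-D3(BJ)/def2-SVP to M06-2X/def2-TZVP//B3LYP-D3(BJ)/def2-SVP, in electronic energy in the gas phase, raises the barrier, counted from the reactant at its lowest located minimum, by 6.8 kcal/mol. Finally, going from B3LYP-D3(BJ)/def2-SVP to PBE0-D3(BJ)/def2-TZVP//B3LYP-D3(BJ)/def2-SVP, in electronic energy in the gas phase, raises the barrier, counted from the reactant at its lowest located minimum, by 2.1 kcal/mol.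

Where does the step lead? The calculation has a -14.4 kcal/mol reaction energy in electronic energy between the minima at the two ends of the path at ωB97M-V/def2-TZVP//B3LYP-D3(BJ)/def2-SVP in the gas phase. We also note a -13.9 kcal/mol reaction energy in electronic energy between the minima at the two ends of the path at B3LYP-D3(BJ)/def2-SVP in the gas phase. We then read a -16.4 kcal/mol reaction energy in electronic energy between the separate, relaxed molecules of the two sides at ωB97M-V/def2-TZVP//B3LYP-D3(BJ)/def2-SVP in the gas phase. The blind forecast of -16.0 kcal/mol for the reaction energy in electronic energy between the separate, relaxed molecules of the two sides at ωB97M-V/def2-TZVP//B3LYP-D3(BJ)/def2-SVP in the gas phase was 0.4 kcal/mol too high, which counts as a hit.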